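The reaction as drawn is `[CH:4]#[N+:7][NH-:2].C1C[C:5](=[O:1])CCO1>>C1C[C:5]2(CCO1)[NH:2][N:7]=[CH:4][O:1]2`. The step drawn here, read from left to right, is a 1,3-dipolar cycloaddition of a nitrile imine to a carbonyl group. The bonds to be made are C4-O1 and N2-C5, and none is drawn as broken outright: what gives way is multiple-bond order, with every connection of the two reactants intact. C4-N7, triple in the drawing, drops to a double bond, and O1-C5 drops to a single bond. The nitrile imine `[CH:4]#[N+:7][NH-:2]` is a chain of three heavy atoms: the terminal carbon C4 bears one hydrogen, the central nitrogen N7 carries a formal positive charge, and the terminal nitrogen N2 bears one hydrogen and a formal negative charge. The carbonyl partner `[O:1]=[C:5]1CCOCC1` is a six-membered cyclic ketone: its carbonyl carbon C5 bears O1 and has a methylene neighbour on each side, and two methylene groups separate C5 from the ring oxygen along each arm of the ring. The product `[CH:4]1=[N:7][NH:2][C:5]2(CCOCC2)[O:1]1` carries no formal charge. Its new five-membered ring contains O1, C4, N7, N2 and C5, and C5 is the spiro atom shared with the six-membered ring, bonded to both O1 and N2. Nothing was optimised in a solvent model: the gas-phase geometries are kept, and the energy in such a model is computed on them as they are; every barrier is taken from the separated molecules; the level is B3LYP-D3(BJ)/def2-SVP throughout, and the kind of energy is electronic. This step's barrier is 7.4 kcal/mol in the gas phase and 9.3 kcal/mol in a conductor-like polarizable continuum model of toluene: the change of medium shifts the barrier by +1.9 kcal/mol. With 54 steps of this class counted, the median of the shifts is +1.6 kcal/mol, and +1.0 kcal/mol to +2.1 kcal/mol is the span of eight in ten; this step, itself counted, lies within that span. For a further step that belongs to this class, add 1.6 kcal/mol to the value in the gas phase, and the result estimates that step's barrier in the conductor-like model of toluene, in most cases within 0.6 kcal/mol, the span's greatest distance from the median; the margin speaks of the shift alone and leaves open whether the continuum model is right. Taking this step as the case, 7.4 kcal/mol plus 1.6 kcal/mol is 9.0 kcal/mol, beside 9.3 kcal/mol computed in the conductor-like model of toluene, so that 0.3 kcal/mol lies between the two, inside the margin; without the 1.6 kcal/mol of the rule the gap is 1.9 kcal/mol.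

How often such an estimate holds was counted on some computed cases of the class; for further cases it may hold less often.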